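Right, everyone, look at the two partners as drawn, and start with what sits on the atoms that react. In `CC[N+:8](=[CH2:5])[O-:9]` the nitrogen N8 carries an ethyl group, a double bond to the methylene carbon C5 and a single bond to the oxygen O9. N8 bears a formal positive charge and O9 a formal negative one. In `CCC(=O)/[CH:7]=[CH:3]\C` the double bond runs between C3 and C7. C3 carries a methyl group. C7 carries a propanoyl group, and you can see that this puts a carbonyl carbon directly next to a reacting atom.

Now write both sides in one line: `CC[N+:8](=[CH2:5])[O-:9].CCC(=O)/[CH:7]=[CH:3]\C>>CCC(=O)[C@@H:7]1[O:9][N:8](CC)[CH2:5][C@@H:3]1C`.

As drawn, from left to right, this step is a 1,3-dipolar cycloaddition of a nitrone to an alkene.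

Read the right-hand side with me. C5 is now bonded to C3, and O9 is now bonded to C7. Two bonds form, C5-C3 and O9-C7. C5-N8 drops to a single bond, and so does C3-C7. The atoms C3, C7, O9, N8 and C5 make up a ring of five atoms in the drawn product, and the ethyl, methyl and propanoyl groups stay where they were. The transition state in this calculation is exo, and s-cis for the carbonyl group on C7.

You need two conventions for what comes next. Unless something else is named, an energy here is an electronic energy at B3LYP-D3(BJ)/def2-SVP in the gas phase and a barrier is counted from the complex of the two partners. Also, bond orders are Wiberg bond orders in the IAO basis.

Where does the transition state lie? The transition state is reached at 44% of the stretch of the path in which the bonds change.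

Which of the two new bonds has come further there? At the transition state, O9-C7 is less advanced than C5-C3.

Would you call that transition state early or late? Early or late is judged here by the bond orders: on average the two forming bonds have come 39% of their way at the transition state (early under 40%, late over 60%), which makes it early; the place on the way, in per cent of the stretch, is a second measure.

How high is this saddle point? The calculation gives a barrier of 13.9 kcal/mol in electronic energy above the complex of the two partners at B3LYP-D3(BJ)/def2-SVP in the gas phase. A second level of theory gives a barrier of 17.5 kcal/mol in electronic energy above the complex of the two partners at ωB97M-V/def2-TZVP//B3LYP-D3(BJ)/def2-SVP in the gas phase.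

Do C5-C3 and O9-C7 change together, or one after the other? Along the path O9-C7 lags behind C5-C3. Along the path the bonds change in one stage.

Keep your eyes on C5-C3 and O9-C7 as we go on along the path. At 49% of the stretch of the path in which the bonds change, the electronic energy at B3LYP-D3(BJ)/def2-SVP in the gas phase is 13.2 kcal/mol above the complex of the two partners, with C5-C3 at 1.91 Å (bond order 0.59), O9-C7 at 2.27 Å (0.32).

Stay with the same pair of atoms on C3 and C7, and look at C5-C3 and O9-C7 once more. At 98% of that stretch the energy is -9.1 kcal/mol, with C5-C3 at 1.56 Å (bond order 0.95), O9-C7 at 1.60 Å (0.84).

At 98% of that stretch the path is not yet at its end: the energy there lies 5.8 kcal/mol above the minimum at the product end of the path. The step as a whole comes out with a reaction energy of -14.9 kcal/mol in electronic energy between the minima at the two ends of the path at B3LYP-D3(BJ)/def2-SVP in the gas phase.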